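The bonds to make and the bonds to change can be read off the labelled atoms of this scheme: `C[CH:6]=[N+:7]=[N-:4].C/[CH:5]=[N:8]/c1ccc(F)cc1>>C[C@H:6]1[N:7]=[N:4][N:8](c2ccc(F)cc2)[C@@H:5]1C`. The step drawn here, read from left to right, is a 1,3-dipolar cycloaddition of a diazo compound to an imine. Two bonds have to form: C6-C5 and N4-N8. No bond on the scheme breaks outright, and every atom of both molecules ends up in the product. The diazo compound is diazoethane, `C[CH:6]=[N+:7]=[N-:4]`. Its carbon C6 carries a methyl group and one hydrogen and is double-bonded to N7, which is double-bonded in turn to the end nitrogen N4. As drawn, N7 bears a formal positive charge and N4 a formal negative charge. The imine is `C/[CH:5]=[N:8]/c1ccc(F)cc1`. Its carbon C5 carries a methyl group and one hydrogen and is double-bonded to N8, and N8 carries a phenyl ring with a fluorine on the ring carbon opposite the point of attachment. The new bond C6-C5 joins the carbon of the diazo compound to the carbon of the imine. The new bond N4-N8 joins the end nitrogen of the diazo compound to the nitrogen of the imine. C6-N7 drops to a single bond, and C5-N8 drops to a single bond. N7-N4 is drawn as a double bond on both sides of the scheme. The product has a new ring that runs through C6, C5, N8, N4 and N7, and the formal charges are gone. C6 and C5 are now drawn with a defined configuration, each still bearing its methyl group and its hydrogen, and N8 now bears its aryl ring and two ring neighbours. Both barriers count from the separated molecules, at B3LYP-D3(BJ)/def2-SVP in the gas phase, with geometries and harmonic frequencies of that level; in this class two molecules meet at the saddle point. Zero-point energy is what a molecule's vibrations keep at absolute zero; a barrier takes in its change from starting point to saddle point. In electronic energy 11.9 kcal/mol, with zero-point energy 13.6 kcal/mol: this reaction's correction comes to +1.7 kcal/mol. In the 54 reactions counted for this class the median correction is +1.7 kcal/mol, four in five from +1.2 kcal/mol to +2.1 kcal/mol. Adding 1.7 kcal/mol to the electronic barrier of each of these reactions gave the one with zero-point energy to within 0.5 kcal/mol in at least four cases in five: the margin to keep. For this reaction the sum is 13.6 kcal/mol, the computed barrier 13.6 kcal/mol: a gap of 0.0 kcal/mol, inside the margin.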